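`CO[CH:2]=[CH2:9].O=[N+]([O-])c1cccc([C:3](=[O:1])[O:4][OH:8])c1>>CO[C@@H:2]1[CH2:9][O:8]1.O=[N+]([O-])c1cccc([C:3]([OH:1])=[O:4])c1`

`FC(F)(F)[CH:2]=[CH2:9].O=[N+]([O-])c1cccc([C:3](=[O:1])[O:4][OH:8])c1>>FC(F)(F)[C@H:2]1[CH2:9][O:8]1.O=[N+]([O-])c1cccc([C:3]([OH:1])=[O:4])c1`

Each of the two reactions drawn here, read from left to right, is an epoxidation of an alkene by a peracid (the Prilezhaev reaction).

One change separates the two structures: the group on C2. The methoxy member has a methoxy group there, bonded to C2 through its oxygen; the trifluoromethyl member has a trifluoromethyl group there, bonded to C2 through its carbon. Everything else in the two drawings is identical.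

What the molecules are: the alkene of the methoxy member is methyl vinyl ether, and that of the trifluoromethyl member is a propene with three fluorines on its terminal carbon. In both, C2 and C9 are the two alkene carbons, and C9 is a bare methylene end. The oxidant in both is a peracid, a benzene ring with a nitro group meta to the peracid unit. In that unit, C3 bears the carbonyl oxygen O1 and the singly bonded O4, and O4 is joined to O8, which carries H8.

Reading the labels across the arrow: C9-O8, C2-O8 and H8-O1 form; O8-H8 and O8-O4 break. C9-C2 drops to a single bond, C3-O1 drops to a single bond, and O4-C3 rises to a double bond. C2 gains a bond to O8, so the changed group sits directly on a reacting atom.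

The products are an epoxide, a three-membered ring of two carbons and one oxygen that bears the varied group, and meta-nitrobenzoic acid, the same in both members.

Every barrier below is an electronic energy in the gas phase; one set of geometries, from B3LYP-D3(BJ)/def2-SVP, serves both levels; a barrier means, for both members, the height above the separated molecules; a gap is called only where it is larger than 1.0 kcal/mol.

The methoxy member comes to a barrier of 6.7 kcal/mol at B3LYP-D3(BJ)/def2-SVP, the trifluoromethyl member to one of 16.5 kcal/mol; the gap is 9.8 kcal/mol, and the lower barrier is the methoxy member's.

At B3LYP-D3(BJ)/def2-TZVP the calculation gives 8.2 kcal/mol for the methoxy member and 18.8 kcal/mol for the trifluoromethyl member; the gap is 10.6 kcal/mol, and the lower barrier is the methoxy member's.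

From B3LYP-D3(BJ)/def2-SVP to B3LYP-D3(BJ)/def2-TZVP the methoxy member's barrier moves by +1.5 kcal/mol and the trifluoromethyl member's by +2.3 kcal/mol; with its sign, as the trifluoromethyl member's barrier less the methoxy member's, the gap reads +9.8 kcal/mol and then +10.6 kcal/mol: a move of 0.8 kcal/mol.

Across 551 counted pairs of 404 reactions in this class, 1.8 kcal/mol is the median size of a barrier's move and 0.5 kcal/mol that of a gap's; eight of ten gaps move by 1.0 kcal/mol or less; 390 of the pairs have a gap that is called at B3LYP-D3(BJ)/def2-SVP: at B3LYP-D3(BJ)/def2-TZVP the order is kept in 355 of these, turned round in none and too close to call in 35; this pair is among those counted.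

Should a further pair of this class come up, the gap at B3LYP-D3(BJ)/def2-TZVP is estimated as the gap at B3LYP-D3(BJ)/def2-SVP, plus or minus 1.0 kcal/mol in eight cases of ten; a single barrier is another matter: its median move, 1.8 kcal/mol, is at least twice the gap's, 0.5 kcal/mol; the 1.0 kcal/mol comes from the spread of the gaps' moves and holds nothing of the error of either level.

Here the gap moves by 0.8 kcal/mol and so lies within the 1.0 kcal/mol that eight of ten keep; the order of the two holds, with the methoxy member the lower at B3LYP-D3(BJ)/def2-SVP as at B3LYP-D3(BJ)/def2-TZVP.

How often such an estimate holds was counted on some computed cases of the class; for further cases it may hold less often.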